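In `Fc1cccc([C:6]#[N+:9][S-:7])c1.CC(C)(C)[C:3]#[CH:8]>>CC(C)(C)[c:3]1[s:7][n:9][c:6](-c2cccc(F)c2)[cH:8]1`, the bonds to be made are C6-C8 and S7-C3, and no bond is to be broken.

As drawn, from left to right, this step is a 1,3-dipolar cycloaddition of a nitrile sulfide to an alkyne.

What does the nitrile sulfide bring? In `Fc1cccc([C:6]#[N+:9][S-:7])c1` the reacting chain has three atoms: C6, N9 and S7. C6 is joined to N9 by a triple bond, and N9 is joined to S7 by a single bond. The formal positive charge stands on N9 and the formal negative charge on S7. Beyond the chain, C6 bears a phenyl ring, and that ring carries a fluorine atom meta to C6.

What does the alkyne bring? In `[CH:8]#[C:3]C(C)(C)C` a triple bond joins C3 and C8 at the end of the molecule. C3 bears a tert-butyl group, and C8, the terminal carbon, bears one hydrogen atom.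

Which atom pairs with which? As drawn, C8, the carbon with the hydrogen, is bonded to C6 in the product. C3, the carbon with the tert-butyl group, is bonded to S7. The two ends of the chain each take one alkyne carbon, so N9 gains no new bond to carbon.

What becomes of the two triple bonds? C6-N9 and C8-C3 are triple as drawn on the left. On the right each pair of atoms stays joined, and the bond order is down.

What is new in the product? `CC(C)(C)[c:3]1[cH:8][c:6](-c2cccc(F)c2)[n:9][s:7]1` holds a five-membered ring with sulfur and nitrogen side by side. In it C3 bears the tert-butyl group next to sulfur, C6 bears the fluorophenyl ring next to nitrogen, and C8 keeps its hydrogen between them. The drawn product carries no formal charge.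

B3LYP-D3(BJ)/def2-SVP, gas phase, for energies, geometries and harmonic frequencies alike; in this class two molecules meet at the saddle point, and both barriers count from the separated molecules. The energy that vibrations keep at absolute zero, the zero-point energy, differs between starting point and saddle point: that difference is added. This reaction's barrier: 6.2 kcal/mol in electronic energy, 6.6 kcal/mol with zero-point energy; the correction is +0.4 kcal/mol. 337 reactions counted for the class: a median correction of +0.5 kcal/mol, four in five between +0.3 kcal/mol and +0.8 kcal/mol. Adding 0.5 kcal/mol to the electronic barrier of each of these reactions gave the one with zero-point energy to within 0.3 kcal/mol in at least four cases in five: the margin to keep. 6.2 kcal/mol plus 0.5 kcal/mol makes 6.7 kcal/mol; computed: 6.6 kcal/mol; the gap, 0.1 kcal/mol, lies inside the margin.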